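`Br[C:4]#[N+:9][O-:2].COC(=O)[C:3]#[C:7]C(F)(F)F`

The bonds change in a ring of five atoms at the saddle point: C4, N9 and O2 from one molecule, C3 and C7 from the other. What do the drawn structures say about it? The reactant `Br[C:4]#[N+:9][O-:2]` carries a bromine atom on C4, a positive formal charge on N9 and a negative one on O2. Its partner `COC(=O)[C:3]#[C:7]C(F)(F)F` holds the carbon-carbon triple bond, with the methyl ester group on C3 and the trifluoromethyl group on C7. In the product `COC(=O)[c:3]1[c:4](Br)[n:9][o:2][c:7]1C(F)(F)F` two bonds are new: C4-C3 forms and O2-C7 forms. Bromine stays on C4, next to the carbon that bears the ester group, and the trifluoromethyl group ends up beside the ring oxygen.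

What has to be known before any height is quoted for this step? The convention, and here it is: the level is B3LYP-D3(BJ)/def2-SVP in the gas phase and the energies are given in electronic energy, unless something else is named; a barrier is counted from the separated molecules. The saddle point and the minima on both sides were optimised at that level alone, and every other level is a single point on those geometries.

How firmly does the barrier hold once another level is applied to the same geometries? How does it respond to a change of basis set, and how to a change of functional? The shifts come before the heights.

Start with the same basis set and a different functional: in electronic energy in the gas phase, the change from B3LYP-D3(BJ)/def2-SVP to PBE0-D3(BJ)/def2-SVP//B3LYP-D3(BJ)/def2-SVP moves the barrier, counted from the separated molecules, by 0.5 kcal/mol, which counts as about the same. Next, keep the original functional and change the basis set: in electronic energy in the gas phase, the change from B3LYP-D3(BJ)/def2-SVP to B3LYP-D3(BJ)/def2-TZVP//B3LYP-D3(BJ)/def2-SVP raises the barrier, counted from the separated molecules, by 2.3 kcal/mol. Then three levels that differ from the home level in both respects. For one of them, in electronic energy in the gas phase, the change from B3LYP-D3(BJ)/def2-SVP to M06-2X/def2-TZVP//B3LYP-D3(BJ)/def2-SVP raises the barrier, counted from the separated molecules, by 6.8 kcal/mol. For another, in electronic energy in the gas phase, the change from B3LYP-D3(BJ)/def2-SVP to ωB97M-V/def2-TZVP//B3LYP-D3(BJ)/def2-SVP raises the barrier, counted from the separated molecules, by 3.7 kcal/mol. For the remaining one, in electronic energy in the gas phase, the change from B3LYP-D3(BJ)/def2-SVP to ωB97X-D/def2-TZVP//B3LYP-D3(BJ)/def2-SVP raises the barrier, counted from the separated molecules, by 7.1 kcal/mol.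

A sceptic still wants the heights themselves, each tied to its own level. The geometry's own level yields a 4.3 kcal/mol barrier in electronic energy above the separated molecules at B3LYP-D3(BJ)/def2-SVP in the gas phase. The list then continues with a 4.9 kcal/mol barrier in electronic energy above the separated molecules at PBE0-D3(BJ)/def2-SVP//B3LYP-D3(BJ)/def2-SVP in the gas phase. Behind it stands a 6.6 kcal/mol barrier in electronic energy above the separated molecules at B3LYP-D3(BJ)/def2-TZVP//B3LYP-D3(BJ)/def2-SVP in the gas phase. Then comes an 11.2 kcal/mol barrier in electronic energy above the separated molecules at M06-2X/def2-TZVP//B3LYP-D3(BJ)/def2-SVP in the gas phase. The following entry is an 8.0 kcal/mol barrier in electronic energy above the separated molecules at ωB97M-V/def2-TZVP//B3LYP-D3(BJ)/def2-SVP in the gas phase. The remaining one is an 11.5 kcal/mol barrier in electronic energy above the separated molecules at ωB97X-D/def2-TZVP//B3LYP-D3(BJ)/def2-SVP in the gas phase.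

And what of the energy between the two sides of the step, asked in the same sequence? At the start stands a -90.1 kcal/mol reaction energy in electronic energy between the separate, relaxed molecules of the two sides at B3LYP-D3(BJ)/def2-SVP in the gas phase. The next value is a -97.7 kcal/mol reaction energy in electronic energy between the separate, relaxed molecules of the two sides at PBE0-D3(BJ)/def2-SVP//B3LYP-D3(BJ)/def2-SVP in the gas phase. Then comes a -84.0 kcal/mol reaction energy in electronic energy between the separate, relaxed molecules of the two sides at B3LYP-D3(BJ)/def2-TZVP//B3LYP-D3(BJ)/def2-SVP in the gas phase. After that stands a -89.8 kcal/mol reaction energy in electronic energy between the separate, relaxed molecules of the two sides at M06-2X/def2-TZVP//B3LYP-D3(BJ)/def2-SVP in the gas phase. The one that comes next is a -94.5 kcal/mol reaction energy in electronic energy between the separate, relaxed molecules of the two sides at ωB97M-V/def2-TZVP//B3LYP-D3(BJ)/def2-SVP in the gas phase. The series closes with a -89.4 kcal/mol reaction energy in electronic energy between the separate, relaxed molecules of the two sides at ωB97X-D/def2-TZVP//B3LYP-D3(BJ)/def2-SVP in the gas phase.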